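Which bonds have to be made and broken in `Cc1c2c(Oc3ccc4[nH]c(CO)cc4c3F)ncn[n:3]2[cH:8][c:7]1[O:6][C:10](C)(C)[CH:1]=[CH2:5]>>CC1=C2C(Oc3ccc4[nH]c(CO)cc4c3F)=NC=N[N:3]2[C@H:8]([CH2:5][CH:1]=[C:10](C)C)[C:7]1=[O:6]`? C5-C8 has to form and C10-O6 has to break. What happens here is a Claisen rearrangement of an allyl aryl ether.

Now the surroundings of those atoms, read from the drawing alone. In the reactant, O6 links C7, a ring carbon, to C10. C10 carries two methyl groups and C1, and C1 is double-bonded to the terminal C5. C8 is a ring neighbour of C7; it carries one hydrogen and is bonded to the ring nitrogen N3. The other ring neighbour of C7 carries a methyl group. In the product, C5 is a methylene group on C8, and C8 is a saturated ring carbon. The drawing demands further changes: O6-C7 rises to a double bond, C1-C10 rises to a double bond, C5-C1 drops to a single bond, and C7-C8 and C8-N3 drop to single bonds.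

A drawing says nothing about the saddle point, so what has to be known? How far apart do C5 and C8 stand there, and how much has C10-O6 stretched? The optimised structure shows lengths of 2.17 Å for C5-C8 and 2.08 Å for C10-O6 in the transition structure. Those two lengths need a yardstick. The carbon-oxygen bond has a C10-O6 separation of 1.46 Å at the path's reactant end, and the new carbon-carbon bond has a C5-C8 length of 1.54 Å at the product end.

Lengths alone leave open how much bonding each pair carries. As for how far each bond has changed, GFN2-xTB supplied the Wiberg bond orders. The computation returns C5-C8 with a bond order of 0.34 in the transition structure and C10-O6 with a bond order of 0.30. What of the ring bonds around C8? The same structure has C7-C8 with a bond order of 1.17 and C8-N3 with a bond order of 1.19. And the bonds at O6 and in the chain from C5 to C10? Here the structure has O6-C7 with a bond order of 1.42, C1-C10 with a bond order of 1.38 and C5-C1 with a bond order of 1.50.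

That leaves the energy, and a sceptic wants its terms stated. For the energies, gas-phase electronic energy is meant, counted from the reactant-side minimum, save where noted. The neural network potential OrbMol v2 gave the energies and structures. How high is the saddle point? The calculation shows a barrier of 28.4 kcal/mol. And where does the step finish? The step closes with a reaction energy that comes to -4.0 kcal/mol from the first minimum to the last. The path was followed from a single initial conformer. The potential imitates ωB97M-V with def2-TZVPD. The energy of the saddle point was lowered by three tenths of a kcal/mol, a correction fitted to DFT on related steps.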